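Start with the drawing. The phenyl member is `c1ccc([N+:1](=[CH2:8])[O-:6])cc1.C[C:4]#[C:7]C>>C[C:4]1=[C:7](C)[O:6][N:1](c2ccccc2)[CH2:8]1` and the allyl member is `C=CC[N+:1](=[CH2:8])[O-:6].C[C:4]#[C:7]C>>C=CC[N:1]1[CH2:8][C:4](C)=[C:7](C)[O:6]1`. The partner in both is the same alkyne, `C[C:4]#[C:7]C`, with one methyl group on C4 and one on C7. On the nitrone side, C8 is a bare methylene end and O6 is the oxygen on N1. The one change is the group on N1: the phenyl ring is bonded there through a ring carbon, the allyl group through its methylene carbon. N1 gains no bond as drawn, but it sits next to C8 and O6, and each of those does gain one. Two bonds form, C8-C4 and O6-C7, so a ring of five atoms closes, C4-C7 drops from a triple to a double bond, and C8-N1 drops to a single bond.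

The forecaster reasoned that the allyl group would leave an ordinary alkyl nitrone with no conjugation into the dipole. It expected the phenyl ring on N1 to conjugate with the dipole and to lower the energy of the reactant. That conjugation should be partly given up at the transition state, and the loss would come back as added barrier. The forecaster concluded that the allyl member would have the lower barrier, and it guessed a value for the gap.

Here the level is ωB97M-V/def2-TZVP//B3LYP-D3(BJ)/def2-SVP in the gas phase, energies are told in electronic energy and a barrier is measured from the separated molecules, save where something else is named. On the order of the two members, the blind forecast that the allyl member would have the lower barrier does not hold: the barrier in electronic energy above the separated molecules at ωB97M-V/def2-TZVP//B3LYP-D3(BJ)/def2-SVP in the gas phase for the allyl member, 14.8 kcal/mol, is higher than that for the phenyl member, 12.5 kcal/mol. The blind forecast of 2.5 kcal/mol for the gap by which the allyl member would lie below the other, both barriers taken in electronic energy above the separated molecules at ωB97M-V/def2-TZVP//B3LYP-D3(BJ)/def2-SVP in the gas phase, came out 4.8 kcal/mol too large. Counted straight between the two members, the barrier in electronic energy above the separated molecules at ωB97M-V/def2-TZVP//B3LYP-D3(BJ)/def2-SVP in the gas phase of the allyl member lies 2.3 kcal/mol above that of the phenyl member.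

Now each transition state, with the group on N1 next to both forming bonds in mind. Bond orders are Wiberg bond orders in the IAO basis, at B3LYP-D3(BJ)/def2-SVP. The reacting atoms form a ring of five atoms in each member. The phenyl saddle point has 2.18 Å for C8-C4 and 2.23 Å for O6-C7 at the transition state of the phenyl member, and the allyl saddle point has 2.17 Å for C8-C4 and 2.18 Å for O6-C7 at the transition state of the allyl member. Looking at the oxygen end alone, O6-C7 at the transition state of the phenyl member, 2.23 Å, is longer than that bond at the transition state of the allyl member, 2.18 Å. For the remaining measures of the two saddle points, the two members are about the same in the C8-C4 distance, the mean share of their change in bond order that the two forming bonds have made and the synchronicity, all at the transition state. On position along the path, the transition state is early in both members.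

The step ends in the ring products `CC1=C(C)ON(c2ccccc2)C1` and `C=CCN1CC(C)=C(C)O1`, and the reaction energy in electronic energy between the separate, relaxed molecules of the two sides at ωB97M-V/def2-TZVP//B3LYP-D3(BJ)/def2-SVP in the gas phase for the allyl member, -50.3 kcal/mol, is higher than that for the phenyl member, -52.6 kcal/mol.

Beside all this stands a second pair of barriers, and here the barrier in electronic energy above the separated molecules at B3LYP-D3(BJ)/def2-SVP in the gas phase for the phenyl member, 7.4 kcal/mol, is lower than that for the allyl member, 10.1 kcal/mol.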